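Start with what the drawing shows. The reactant `CC(C)C[C:9]([CH2:3][O:6][CH:1]=[CH2:7])=[CH2:8]` has an oxygen, O6, sitting between two unsaturated pieces. On one side is a vinyl group: C1 is attached to O6 and double-bonded to the methylene end C7. On the other side is an allyl piece: the methylene C3 hangs on O6 and on C9, and C9 is double-bonded to the methylene end C8. C9 also carries an isobutyl group, the only substituent next to the reacting atoms. The product `CC(C)C[C:9](=[CH2:3])[CH2:8][CH2:7][CH:1]=[O:6]` is an aldehyde with a terminal alkene. To get there, C7-C8 forms and O6-C3 breaks. C1-O6 rises to a double bond and C3-C9 rises to a double bond, while C7-C1 drops to a single bond and C9-C8 drops to a single bond. The reacting atoms make a ring of six at the transition state, and the shape followed is the boat.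

What would one expect with only these drawings in hand? The forecaster reasoned that the isobutyl group on the middle carbon of the allyl piece should leave the barrier of the parent rearrangement almost untouched. It reasoned that the boat should cost extra energy compared with the chair, and it guessed the barrier accordingly. The forecaster thought that the carbon-oxygen bond would stretch before the carbon-carbon bond closed. The forecaster argued that making a carbonyl group should release energy, so the saddle point should not come late, and it guessed a central one. No intermediate was expected, so the path should run in one go.

Now the walk along the computed path. Two conventions are needed: what follows is electronic energy at B3LYP-D3(BJ)/def2-SVP in the gas phase wherever nothing else is named, with each barrier counted from the minimum at the reactant end of the path, and by bond order is meant the Wiberg bond order in the IAO basis. The place to look at the reactant end is the pair of methylene ends C7 and C8, and the link from O6 to C3: 4% into the stretch of the path in which the bonds change, the electronic energy at B3LYP-D3(BJ)/def2-SVP in the gas phase stands at 16.8 kcal/mol above the minimum at the reactant end of the path; C7-C8 is 2.72 Å long (bond order 0.04), O6-C3 is 1.50 Å long (0.86).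

Where is the top of the hill? The calculation answers that the transition state comes at 42% of the stretch of the path in which the bonds change. Its height comes out as a barrier of 30.9 kcal/mol in electronic energy above the minimum at the reactant end of the path at B3LYP-D3(BJ)/def2-SVP in the gas phase. A single-point energy on the same geometry yields a barrier of 36.2 kcal/mol in electronic energy above the minimum at the reactant end of the path at ωB97M-V/def2-TZVP//B3LYP-D3(BJ)/def2-SVP in the gas phase. As for the height, the blind forecast of 33.0 kcal/mol for the barrier in electronic energy above the minimum at the reactant end of the path at B3LYP-D3(BJ)/def2-SVP in the gas phase lies 2.1 kcal/mol over the calculated value. On where the saddle point lies: the blind forecast that the transition state would be central holds: judged by how far the bond changes have come, the transition state is central.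

Do the two sigma bonds trade places at once? At the halfway marks, O6-C3 reaches half of its change at 38% of the stretch of the path in which the bonds change, whereas C7-C8 reaches half of its change at 56% of that stretch. The blind forecast that O6-C3 would change before C7-C8 along the path holds: along the path C7-C8 lags behind O6-C3.

What remains is the product end, where the same two atom pairs are worth checking again: 98% into the stretch of the path in which the bonds change, the electronic energy at B3LYP-D3(BJ)/def2-SVP in the gas phase stands at 1.1 kcal/mol above the minimum at the reactant end of the path; C7-C8 is 1.68 Å long (bond order 0.91), O6-C3 is 2.42 Å long (0.04). Regarding the profile between the two ends, the blind forecast that the path would run in one stage holds: the path has a single stage.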